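The bonds of this step change in a ring of five atoms at the saddle point of the reaction `C[CH:5]=[N+:9]=[N-:3].CC/[CH:6]=[CH:4]/C=O>>CC[C@H:6]1[N:3]=[N:9][C@H:5](C)[C@@H:4]1C=O`. Going round that ring at the transition state, one meets C5, N9, N3, C6 and C4: three atoms from diazoethane and two from the unsaturated aldehyde. On the left of the arrow, diazoethane carries a methyl group and one hydrogen on C5, and its chain of three atoms runs on through N9, with a formal positive charge, to the terminal N3, with a formal negative charge. The aldehyde has its carbon-carbon double bond between C4 and C6, drawn trans; C4 bears the formyl group and C6 bears the ethyl group. The chain has two ends, C5 and N3, and the double bond has two ends, C4 and C6. Which end goes to which? The product answers from its drawing: C5 joins the formyl-bearing C4, and N3 joins the ethyl-bearing C6. C5-C4 and N3-C6 are thus the two new bonds, both formed in the same step. N9 keeps both of its neighbours, so the diazo unit enters the ring whole. The product as drawn is a five-membered ring with no formal charge on any atom, in which the doubly bonded nitrogens N3 and N9 stand between C6 and C5. Its three ring carbons are stereocentres, with ethyl on C6, formyl on C4 and methyl on C5. The formyl group stays outside the ring, its carbon-oxygen double bond drawn the same on both sides. The calculation describes the formyl group at the transition state as s-trans to the reacting C4-C6 double bond.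

No structure was relaxed in a solvent: each number there rests on single points at the gas-phase geometries and is set against the gas phase; energies are electronic, at B3LYP-D3(BJ)/def2-SVP, the barrier counted from the complex of the two partners; 0.5 kcal/mol or less counts as about the same. For the closure of this ring the calculation arrives at a barrier of 14.3 kcal/mol in the gas phase. In the conductor-like model acetonitrile lowers the barrier by 0.5 kcal/mol and toluene lowers it by 0.3 kcal/mol: both count as about the same as in the gas phase. In SMD acetonitrile lowers the barrier by 0.4 kcal/mol and toluene leaves it unchanged to the tenth of a kcal/mol: both count as about the same as in the gas phase. Which of the two continuum models is used, the conductor-like one or SMD, moves the barrier by no more than 0.5 kcal/mol for either solvent. Charges are IAO charges. The labelled atoms are C5, N9 and N3 of the diazoethane chain and C4 and C6 of the aldehyde's double bond: C5-C4 and N3-C6 form, C5-N9 and C4-C6 each drop to a single bond, and N9-N3 is drawn double on both sides. Signs aside, the labelled atoms bear 0.27 e less charge at the transition state than at the reactant end of the path. Take 100 steps computed alike whose labelled atoms bear over 0.10 e less charge, signs aside, at the transition state: acetonitrile in the conductor-like model lowers the barrier in 31 of them, leaves it about the same in 35 and raises it in 34; this step is among the 35 with about the same barrier; in SMD acetonitrile leaves this step's barrier about the same.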